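`[cH:5]1[cH:7][n:4][n:9][cH:8][n:6]1.C[C:3](CO)=[CH2:10]>>C[C@@:3]1(CO)[C@H:7]2[CH:5]=[N:6][C@H:8]([N:9]=[N:4]2)[CH2:10]1`

`[cH:5]1[cH:7][n:4][n:9][cH:8][n:6]1.C[C:3](C)=[CH2:10]>>C[C:3]1(C)[C@H:7]2[CH:5]=[N:6][C@H:8]([N:9]=[N:4]2)[CH2:10]1`

Taken from left to right as drawn, each of the two reactions is a Diels-Alder reaction of an azine with an alkene or allene.

Same in both members: the left-hand side holds two molecules, the azine ring, which runs C5, C7, N4, N9, C8, N6 and back to C5, and an alkene with its double bond between C3 and C10. C10 is a methylene end, and C3 bears a methyl group plus the group that varies. The right-hand side holds one bicyclic molecule: C7 and C8 are the bridgeheads, linked by three two-atom bridges, C5 and N6, N4 and N9, C3 and C10. Two new bonds stand there, C7-C3 and C8-C10, and no bond between two atoms of the left-hand side is gone altogether. C3-C10 drops to a single bond. N4-N9 and C5-N6 are double bonds on the right-hand side; C7-N4, N9-C8, C5-C7 and C8-N6 are single bonds there. The changed group is the second substituent on C3: a hydroxymethyl group in the hydroxymethyl member, a methyl group in the methyl member. On the left-hand side it sits on C3, an alkene carbon whose bonds change. On the right-hand side it sits on that same atom, now a ring carbon bonded to C7 and C10. The oxygen of the hydroxymethyl member lies one carbon away from C3.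

Only the level changes; the reaction energies stay electronic and in the gas phase; structures are not part of the comparison: reactants and products are those optimised at B3LYP-D3(BJ)/def2-SVP for both levels; one definition serves both members: right-hand side less left-hand side, taken between the separate, relaxed molecules of the two sides; a difference of 1.0 kcal/mol or less is too close to call; above that, the lower reaction energy is the more negative or less positive one.

For the reaction energy at B3LYP/def2-SVP the calculation returns -6.6 kcal/mol for the hydroxymethyl member and -4.4 kcal/mol for the methyl member; the difference comes to 2.2 kcal/mol, and the lower value belongs to the hydroxymethyl member.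

The reaction energies at B3LYP-D3(BJ)/def2-SVP are -16.8 kcal/mol (the hydroxymethyl member) and -13.7 kcal/mol (the methyl member); the two differ by 3.1 kcal/mol, with the hydroxymethyl member the lower.

Subtracting the hydroxymethyl member's reaction energy from the methyl member's gives the energy of a formal exchange: the methyl member's reaction forwards, the hydroxymethyl member's backwards.

The step from B3LYP/def2-SVP to B3LYP-D3(BJ)/def2-SVP changes the reaction energy of the hydroxymethyl member by -10.2 kcal/mol and that of the methyl member by -9.3 kcal/mol; the difference between the two changes by 0.9 kcal/mol, from +2.2 kcal/mol to +3.1 kcal/mol.

The count for this class covers 319 pairs built from 277 reactions: the median shift of a reaction energy is 10.3 kcal/mol in size, the median change of a difference 1.0 kcal/mol; eight in ten differences change by 2.0 kcal/mol or less; ranking is possible at B3LYP/def2-SVP for 261 pairs: at B3LYP-D3(BJ)/def2-SVP the ranking comes out the same in 209, opposite in 1, too close to call in 51; this pair is one of the pairs counted for the class.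

If a further pair from the class is to be judged, the difference at B3LYP/def2-SVP serves as the estimate at B3LYP-D3(BJ)/def2-SVP, to within 2.0 kcal/mol eight times out of ten; the ranking is kept in 209 of 261 ranked pairs; a difference changes by 1.0 kcal/mol in the median, a reaction energy on its own shifts by 10.3 kcal/mol: at least twice as much; whether either level is right in itself, these counts do not say.

Carried over unchanged, this pair's difference would be off by 0.9 kcal/mol, within the 2.0 kcal/mol allowed; the ranking is the same both times: the hydroxymethyl member lies lower at B3LYP/def2-SVP and at B3LYP-D3(BJ)/def2-SVP.

How often such an estimate holds was counted on some computed cases of the class; for further cases it may hold less often.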